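`COC/[CH:2]=[CH:1]/[CH2:3][O:5][CH:7]=[CH2:4]`

Start with the bonds, and keep the labels in front of you. One bond forms, C4-C2, and one bond breaks, O5-C3. That is the whole change in connectivity on the way from `COC/[CH:2]=[CH:1]/[CH2:3][O:5][CH:7]=[CH2:4]` to `COC[C@@H:2]([CH2:4][CH:7]=[O:5])[CH:1]=[CH2:3]`. What happens to the bonds around them? C7-O5 rises to a double bond, and so the vinyl ether end turns into an aldehyde. C3-C1 rises to a double bond as well, which gives the new terminal vinyl group. C4-C7 drops to a single bond. C1-C2 drops to a single bond too, and C2 ends up as a stereocentre that carries the methoxymethyl group. Count the atoms that take part: C2, C1, C3, O5, C7 and C4. At the saddle point the reacting atoms form a ring of six atoms, and its shape is a chair.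

Where do the geometries come from? The saddle point and the minima on both sides of it were optimised at B3LYP-D3(BJ)/def2-SVP, and every other level you will meet is a single point on those structures. Before any energy you need the convention: the level is B3LYP-D3(BJ)/def2-SVP in the gas phase and the energies are given in electronic energy, unless something else is named; a barrier is counted from the reactant at its lowest located minimum.

Now the questions. How high is the barrier, and how does its value differ when another level is put on the same structures? What does the dispersion term do to it?

Take the dispersion term to begin with: at B3LYP-D3(BJ)/def2-SVP, in electronic energy, the D3(BJ) dispersion term lowers the barrier, counted from the reactant at its lowest located minimum, by 3.7 kcal/mol. Keep the method and exchange the basis set, and you find that going from B3LYP-D3(BJ)/def2-SVP to B3LYP-D3(BJ)/def2-TZVP//B3LYP-D3(BJ)/def2-SVP, in electronic energy in the gas phase, lowers the barrier, counted from the reactant at its lowest located minimum, by 1.6 kcal/mol. Then try another method with the original basis set: going from B3LYP-D3(BJ)/def2-SVP to PBE0-D3(BJ)/def2-SVP//B3LYP-D3(BJ)/def2-SVP, in electronic energy in the gas phase, raises the barrier, counted from the reactant at its lowest located minimum, by 3.0 kcal/mol. And the remaining level? There, going from B3LYP-D3(BJ)/def2-SVP to M06-2X/6-311+G(d,p)//B3LYP-D3(BJ)/def2-SVP, in electronic energy in the gas phase, raises the barrier, counted from the reactant at its lowest located minimum, by 4.9 kcal/mol.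

With the shifts in hand, you can write down the barriers themselves: on the geometries optimised at B3LYP-D3(BJ)/def2-SVP, the saddle point's and those of the minima on both sides, the barrier in electronic energy above the reactant at its lowest located minimum in the gas phase comes to 28.6 kcal/mol at B3LYP-D3(BJ)/def2-SVP, 32.3 kcal/mol at B3LYP/def2-SVP, 27.0 kcal/mol at B3LYP-D3(BJ)/def2-TZVP, 33.5 kcal/mol at M06-2X/6-311+G(d,p) and 31.5 kcal/mol at PBE0-D3(BJ)/def2-SVP.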